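`[CH2:4]=[O+:9][O-:5].CN(C)C(=O)[CH:6]=[CH2:8]`

Both reactions start from one and the same partner, `[CH2:4]=[O+:9][O-:5]`, and both bring it onto a terminal alkene whose unsubstituted end is C8 and whose substituted end is C6. The reacting atoms carry the same labels in the two reactions as drawn: `[CH2:4]=[O+:9][O-:5].CN(C)C(=O)[CH:6]=[CH2:8]>>CN(C)C(=O)[C@H:6]1[O:5][O:9][CH2:4][CH2:8]1` for the one member and `[CH2:4]=[O+:9][O-:5].COc1cccc([CH:6]=[CH2:8])c1>>COc1cccc([C@H:6]2[O:5][O:9][CH2:4][CH2:8]2)c1` for the other. In each, C4-C8 forms and O5-C6 forms, while C4-O9 drops to a single bond and C8-C6 drops to a single bond. Each product is a five-membered ring with two adjacent oxygens.

One thing is changed: the group on C6. In one member C6 carries the dimethylcarbamoyl group, in the other the 3-methoxyphenyl group. That group stands directly on an atom that gains a bond, and it is next to C8, the alkene carbon of the other new bond. What does this exchange do to the barrier? Does the answer show at C6, at C8, at both, or at neither?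

Energies are given in electronic energy at ωB97M-V/def2-TZVP//B3LYP-D3(BJ)/def2-SVP in the gas phase, unless something else is named, and a barrier is counted from the separated molecules. On this footing, from the dimethylcarbamoyl member to the 3-methoxyphenyl member the barrier in electronic energy above the separated molecules at ωB97M-V/def2-TZVP//B3LYP-D3(BJ)/def2-SVP in the gas phase goes up by 3.8 kcal/mol, from -7.4 kcal/mol to -3.6 kcal/mol.

Now the two transition states. For all that concerns bonds and atoms there, bond orders are Wiberg bond orders in the IAO basis and charges are IAO charges, at B3LYP-D3(BJ)/def2-SVP. Where do the members stand on the way from reactants to product? The transition state is early in both members. The changed carbon carries O5-C6, and the question there is how far that bond has come. The same question goes to C4-C8 at the other end of the alkene. The two members are about the same in the share of its change in bond order that C4-C8 has made, the share of its change in bond order that O5-C6 has made, the charge on C4 and the charge on O5, all at the transition state.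

The two alkene carbons remain. At C6, which bears the group, the calculation has that the charge on C6 at the transition state of the 3-methoxyphenyl member, -0.07 e, is more positive than that at the transition state of the dimethylcarbamoyl member, -0.13 e. At C8, its partner in the alkene, the charge on C8 at the transition state of the dimethylcarbamoyl member, -0.28 e, is more positive than that at the transition state of the 3-methoxyphenyl member, -0.31 e.

Where does each step end? On the product side, the reaction energy in electronic energy between the separate, relaxed molecules of the two sides at ωB97M-V/def2-TZVP//B3LYP-D3(BJ)/def2-SVP in the gas phase for the dimethylcarbamoyl member, -72.0 kcal/mol, is lower than that for the 3-methoxyphenyl member, -70.7 kcal/mol.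

How far does the effect hang on the level of theory? For the geometries themselves, the calculation has that the barrier in electronic energy above the separated molecules at B3LYP-D3(BJ)/def2-SVP in the gas phase for the dimethylcarbamoyl member, -10.1 kcal/mol, is lower than that for the 3-methoxyphenyl member, -6.4 kcal/mol.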